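`C/[CH:7]=[CH:6]\[CH2:1][O:2]/[CH:4]=[CH:8]/c1cc(F)cc(F)c1`

Six atoms make up the ring in which the bonds change: C1, O2, C4, C8, C7 and C6. The step as drawn is `C/[CH:7]=[CH:6]\[CH2:1][O:2]/[CH:4]=[CH:8]/c1cc(F)cc(F)c1>>C[C@H:7]([CH:6]=[CH2:1])[C@H:8](c1cc(F)cc(F)c1)[CH:4]=[O:2]`.

In the reactant, an oxygen O2 links two chains. On one side, the methylene carbon C1 is bonded to C6 of the double bond C6-C7, and C7 carries a methyl group. On the other side stands the double bond C8-C4, and C8 carries a phenyl ring with two fluorines. The ends of the two chains, C8 and C7, meet: C8-C7 forms and O2-C1 breaks. Around the ring, C4-O2 rises to a double bond, C1-C6 rises to a double bond, C8-C4 drops to a single bond and C6-C7 drops to a single bond. The product is an aldehyde with a vinyl end. The step drawn here, read from left to right, is a Claisen-type [3,3]-sigmatropic rearrangement of an allyl vinyl or allyl aryl ether, sulfide or amine. At the saddle point, the six atoms of the ring lie roughly as in the boat form of cyclohexane.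

How high is the barrier to this change? Unless something else is named, an energy here is an electronic energy at ωB97M-V/def2-TZVP on geometries from B3LYP-D3(BJ)/def2-SVP in the gas phase and a barrier is counted from the reactant at its lowest located minimum. The saddle point then stands at a barrier of 36.2 kcal/mol above the reactant at its lowest located minimum, in electronic energy at ωB97M-V/def2-TZVP//B3LYP-D3(BJ)/def2-SVP in the gas phase.

Which minimum serves as the zero? The path has a minimum at its reactant end, and that is a starting point of its own. Counted from there, the step has a barrier of 36.2 kcal/mol above the minimum at the reactant end of the path, in electronic energy at ωB97M-V/def2-TZVP//B3LYP-D3(BJ)/def2-SVP in the gas phase.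

What do other levels give for the same structures? On the geometries optimised at B3LYP-D3(BJ)/def2-SVP, the saddle point's and those of the minima on both sides, the barrier in electronic energy above the reactant at its lowest located minimum in the gas phase comes to 29.6 kcal/mol at B3LYP-D3(BJ)/def2-SVP, 28.4 kcal/mol at B3LYP-D3(BJ)/6-31G(d), 27.8 kcal/mol at B3LYP-D3(BJ)/def2-TZVP, 36.0 kcal/mol at ωB97X-D/def2-TZVP and 36.2 kcal/mol at ωB97M-V/def2-TZVP.

How does each level stand against the one that made the geometries? With B3LYP-D3(BJ)/def2-SVP as the reference, B3LYP-D3(BJ)/6-31G(d)//B3LYP-D3(BJ)/def2-SVP gives a barrier, counted from the reactant at its lowest located minimum, that is 1.2 kcal/mol lower, in electronic energy in the gas phase. Another basis set on the same functional comes next, and with B3LYP-D3(BJ)/def2-SVP as the reference, B3LYP-D3(BJ)/def2-TZVP//B3LYP-D3(BJ)/def2-SVP gives a barrier, counted from the reactant at its lowest located minimum, that is 1.8 kcal/mol lower, in electronic energy in the gas phase. A change of functional comes last: with B3LYP-D3(BJ)/def2-SVP as the reference, ωB97X-D/def2-TZVP//B3LYP-D3(BJ)/def2-SVP gives a barrier, counted from the reactant at its lowest located minimum, that is 6.4 kcal/mol higher, in electronic energy in the gas phase.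

What does a surrounding continuum do to the number? For the first model, the barrier, counted from the reactant at its lowest located minimum, falls by 1.3 kcal/mol on the way from the gas phase into a conductor-like polarizable continuum model of acetonitrile, at B3LYP-D3(BJ)/def2-SVP, in electronic energy. The second model of that solvent comes next, and the barrier, counted from the reactant at its lowest located minimum, moves by 0.4 kcal/mol on the way from the gas phase into the SMD (solvation model based on density) continuum model of acetonitrile, at B3LYP-D3(BJ)/def2-SVP, in electronic energy: the two values count as about the same. The other solvent has two entries as well. With its first model, the barrier, counted from the reactant at its lowest located minimum, moves by 0.6 kcal/mol on the way from the gas phase into a conductor-like polarizable continuum model of toluene, at B3LYP-D3(BJ)/def2-SVP, in electronic energy: the two values count as about the same. With its second, the barrier, counted from the reactant at its lowest located minimum, moves by 0.0 kcal/mol on the way from the gas phase into the SMD (solvation model based on density) continuum model of toluene, at B3LYP-D3(BJ)/def2-SVP, in electronic energy: the two values count as about the same.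

Where does the step lead? The step has a reaction energy of -8.8 kcal/mol between the minima at the two ends of the path, in electronic energy at B3LYP-D3(BJ)/def2-SVP in the gas phase. It also has a reaction energy of -12.8 kcal/mol between the minima at the two ends of the path, in electronic energy at ωB97M-V/def2-TZVP//B3LYP-D3(BJ)/def2-SVP in the gas phase.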